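`C[C:5](=[O:9])[CH-:7][N+:8]#[C:1]c1ccccc1Cl>>C[c:5]1[o:9][c:1](-c2ccccc2Cl)[n:8][cH:7]1`

`C[C:5](=[O:9])[CH-:7][N+:8]#[C:1]C1OCCO1>>C[c:5]1[o:9][c:1](C2OCCO2)[n:8][cH:7]1`

One class holds both reactions shown: taken from left to right as drawn, either one is a ring closure of a C-acyl nitrile ylide to an oxazole.

The 2-chlorophenyl member and the 1,3-dioxolan-2-yl member share one open chain on the left-hand side: a methyl group on the carbonyl carbon C5, whose double bond goes to O9; C5 is joined to C7, which bears one hydrogen and the negative charge; C7 is joined to the positively charged N8, and N8 is triple-bonded to C1. On the right-hand side of each stands an uncharged oxazole, a five-membered ring. Its ring runs O9, C1, N8, C7, C5 and back to O9. The new bond is C1-O9, which closes that ring. C5-O9 drops to a single bond, C7-C5 rises to a double bond, and C1-N8, triple on the left, is double on the right. The one changed group stands on C1, an atom whose bonds change, on both sides: on the left at the end of the chain, on the right on the ring carbon between O9 and N8. In the 2-chlorophenyl member it is a benzene ring attached through one carbon, with chlorine on the neighbouring ring carbon. In the 1,3-dioxolan-2-yl member it is a saturated five-membered ring attached through the carbon that lies between its two oxygens.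

One definition serves both members: right-hand side less left-hand side, taken between the reactant and the product, each at its lowest located minimum; lower means more negative or less positive, and a lower member is named only where the two differ by more than 1.0 kcal/mol; the level B3LYP-D3(BJ)/def2-SVP and the gas phase are common to the four reaction energies; structures are not part of the comparison: reactants and products are those of B3LYP-D3(BJ)/def2-SVP, and so are the harmonic frequencies; the zero-point-corrected energy of a molecule is its electronic energy together with what its harmonic vibrations hold at absolute zero.

For the reaction energy in electronic energy the calculation returns -37.8 kcal/mol for the 2-chlorophenyl member and -38.9 kcal/mol for the 1,3-dioxolan-2-yl member; the difference comes to 1.1 kcal/mol, and the lower value belongs to the 1,3-dioxolan-2-yl member.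

In the zero-point-corrected energy, -35.2 kcal/mol is computed as the reaction energy of the 2-chlorophenyl member, -36.5 kcal/mol as that of the 1,3-dioxolan-2-yl member, so that the 1,3-dioxolan-2-yl member lies 1.3 kcal/mol lower.

The 1,3-dioxolan-2-yl member's reaction energy less the 2-chlorophenyl member's equals the energy of an exchange on paper, in which the 1,3-dioxolan-2-yl member's reaction runs forwards and the 2-chlorophenyl member's backwards.

The 2-chlorophenyl member's reaction energy shifts by +2.6 kcal/mol between electronic energy and the zero-point-corrected energy; the 1,3-dioxolan-2-yl member's shifts by +2.4 kcal/mol; the difference was -1.1 kcal/mol and becomes -1.3 kcal/mol: a change of 0.2 kcal/mol.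

The count for this class covers 40 pairs built from 41 reactions: a reaction energy shifts by 2.4 kcal/mol in the median, a difference by 0.1 kcal/mol (sizes only); eight in ten differences change by 0.2 kcal/mol at most; of 29 pairs with a lower member in electronic energy, that member is still the lower in the zero-point-corrected energy in 29, the other one in none, and the call is too close in none; this pair is one of the pairs counted for the class.

If a further pair from the class is to be judged, take the difference as it stands in electronic energy and use that value in the zero-point-corrected energy: eight pairs out of ten stay within 0.2 kcal/mol; of the 29 ranked pairs the ranking survives in 29; for a single reaction energy the median shift is 2.4 kcal/mol: at least twice a difference's 0.1 kcal/mol; whether the harmonic treatment is right in itself, these counts do not say.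

This pair's own difference changes by 0.2 kcal/mol between the two settings, within the rule's 0.2 kcal/mol; in electronic energy as in the zero-point-corrected energy, the lower reaction energy belongs to the 1,3-dioxolan-2-yl member.

How often such an estimate holds was counted on some computed cases of the class; for further cases it may hold less often.

The electronic reaction energies are better taken from ωB97M-V/def2-TZVP, which on the same geometries gives -45.8 kcal/mol for the 2-chlorophenyl member and -47.0 kcal/mol for the 1,3-dioxolan-2-yl member.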